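A: The forecaster thought of a single step on seeing `c1(c(N(C2=NCCN2)C[CH:6]=[CH2:4])c(ccc1)Cl)Cl.[N+:9](#[C:8]c1ccc(cc1)F)[O-:5]>>c1(ccc(cc1)F)[C:8]1=[N:9][O:5][C@H:6]([CH2:4]1)CN(c1c(cccc1Cl)Cl)C1NCCN=1`.

B: What does that drawing give you to work with?

A: Read left to right, the step is a cycloaddition of a nitrile oxide to a terminal alkene. The substrate brings C4, its terminal carbon, and C6, which carries a methylene joined to the nitrogen. That nitrogen also bears the dichlorophenyl ring. The fluorophenyl nitrile oxide brings C8, N9 and O5, with the fluorophenyl ring on C8. The new ring of the product holds C8, N9, O5, C6 and C4. In the product C4-C6 is a single bond, C8-N9 a double bond and N9-O5 a single bond.

B: What did the forecaster have to go on?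

A: The forecaster had the structures, the bonds that change, the method and what was asked, and no number. It reasoned that both new bonds would form in that one step, with no intermediate.

B: What should the barrier pay for?

A: The forecaster expected the cost to lie in bending the linear dipole and pyramidalising the alkene carbons. It judged the alkene to be essentially unactivated. It reasoned that the allylic methylene would keep the nitrogen from acting on the alkene except through weak inductive withdrawal. The forecaster thought that this large substrate should bind the nitrile oxide fairly well. It expected some of that contact to be lost at the saddle point. The forecaster concluded that the barrier should sit somewhat above one counted from separated partners.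

B: And the two new bonds?

A: The forecaster reasoned that C4-C8 should be the more advanced because the unhindered terminus meets the dipole carbon. It argued that C6-O5 should be the longer because C6 carries the substituent and oxygen forms its bond later.

B: Now the calculation.

A: Behind the energies and geometries stands OrbMol v2 (a neural network potential). The potential mimics ωB97M-V with def2-TZVPD. A small network taught on like steps at the potential's target DFT level corrected both geometries and energies. Barriers count from the complex of both partners, in gas-phase electronic energy.

B: How high is the barrier?

A: The step has an activation barrier of 22.3 kcal/mol. The blind guess of 16.0 kcal/mol for the barrier lies 6.3 kcal/mol under the calculated value. The barrier is counted from a single arrangement and conformer of the partners, and a lower one is not ruled out.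

B: And the overall energy change?

A: The step comes with an energy change of -42.7 kcal/mol, from the first minimum to the last.

B: What of the bonds inside the two partners at the saddle point?

A: GFN2-xTB provided charges and Wiberg bond orders. The structure there carries a bond order of 1.72 for C4-C6 at the saddle, a bond order of 2.07 for C8-N9 and a bond order of 1.39 for N9-O5.

B: Has charge moved between the partners?

A: The substrate has given up electron density at the saddle point, and the fluorophenyl nitrile oxide has taken up electron density at the transition state.

B: Take the new carbon-carbon bond.

A: The product has C4-C8 of length 1.50 Å at the product end. The saddle point shows a bond order of 0.24 for C4-C8. Its geometry has C4-C8 at 2.21 Å at the saddle. The guess of 2.24 Å for C4-C8 is 0.03 Å longer than the calculated value.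

B: And the carbon-oxygen bond?

A: The product has C6-O5 measuring 1.44 Å in the path's last minimum. The saddle point shows a bond order of 0.17 for C6-O5. Its geometry has a C6-O5 separation of 2.28 Å at the transition state. The forecast of 2.40 Å for C6-O5 is 0.12 Å longer than the calculated value.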